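Which bonds change in the step `C[C:6](=O)[O:8]/[C:9](C)=[N:4]/c1ccc(C#N)cc1>>C[C:6](=O)[N:4](c1ccc(C#N)cc1)[C:9](C)=[O:8]`, and how far apart do its barriers lie in two kinds of calculation on one set of geometries? The step drawn here, read from left to right, is a Mumm rearrangement.

N4-C6 forms. O8-C6 breaks. In the same step, C9-O8 rises to a double bond and C9-N4 drops to a single bond. The reactant is one neutral molecule, and no second molecule enters the step. Its reacting chain runs from C6 through O8 and C9 to N4. C6 is a carbonyl carbon: it bears a methyl group, a doubly bonded oxygen that carries no label, and O8. O8 has two neighbours, C6 and C9, and is singly bonded to each. C9 bears a second methyl group, its single bond to O8 and its double bond to N4. N4 has two neighbours as drawn: C9 and one carbon of a benzene ring. That ring has six carbons, and a cyano group stands para to N4 on it. The ring, the cyano group and both methyl groups are the same on both sides of the arrow. O8 and N4 are both attached to C9, so C6 passes from one neighbour of C9 to the other. The product is a neutral isomer of the reactant, an imide. New in it are N4-C6 and the carbonyl group at C9: N4 now bears three carbons, namely C6, C9 and the ring carbon, and O8 is a carbonyl oxygen on C9. C6 keeps its methyl group and its own carbonyl oxygen.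

Barriers from the reactant at its lowest located minimum, in electronic energy, in the gas phase, on geometries optimised at B3LYP-D3(BJ)/def2-SVP. +3.1 kcal/mol: by so much this step's barrier moves from B3LYP-D3(BJ)/def2-SVP, 18.3 kcal/mol, to ωB97M-V/def2-TZVP, 21.4 kcal/mol. Among the 110 steps of its class computed alike the median move is +1.9 kcal/mol; between +0.8 kcal/mol and +2.7 kcal/mol lie eight of ten: this step lies over the upper end of that span. Add the class's median to a barrier at B3LYP-D3(BJ)/def2-SVP: in eight of ten or more of these steps the sum lay within 1.1 kcal/mol of the barrier at ωB97M-V/def2-TZVP; on a next step of the class allow for as much. On this step itself 18.3 kcal/mol with the median added gives 20.2 kcal/mol, 1.2 kcal/mol from the 21.4 kcal/mol at ωB97M-V/def2-TZVP: outside that allowance; taken as it is, the barrier at B3LYP-D3(BJ)/def2-SVP misses that at ωB97M-V/def2-TZVP by 3.1 kcal/mol; this step is one of the 110 steps counted.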